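What can be said about this barrier before anything is computed for this molecule? A sceptic starts with the drawings and asks what they commit us to. The reactant is `Nc1cn[nH]c1`, a ring of five atoms with two neighbouring nitrogens and an amino group on one carbon; with labels it reads `Nc1c[nH][n:2][cH:3]1`. The product is `Nc1[cH+][nH][nH:2][c-:3]1`. Comparing the two, H3 sits on the carbon C3 at the start and on the neighbouring nitrogen N2 at the end. In the list of changes, C3-H3 breaks and N2-H3 forms. C3 and N2 are bonded to one another, so the reacting atoms form a ring of three atoms at the transition state. The product is drawn with a negative formal charge on C3 and a positive one on another ring carbon.

Is there a group of related reactions to lean on, and by what are they related?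

The members of the class share this much: N2-H3 forms, and C3-H3 breaks, from one reactant molecule, in the data set of Grambow, Pattanaik and Green, computed anew at B3LYP-D3(BJ)/def2-SVP. Nothing else is shared by rule. The numbers of the class are counted over 52 of the reactions of this class from the data set of Grambow, Pattanaik and Green that we have computed anew, drawn by lot, each with a path of our own that joins its two ends.

Before trusting such a group, one has to know in what terms its energies are given. For what comes next, barriers are counted from the minimum at the reactant end of the path; unless something else is named they are given in electronic energy, in the gas phase, at ωB97M-V/def2-TZVP//B3LYP-D3(BJ)/def2-SVP. How close does the group come when it is asked about its own members? The test yields a mean absolute error of 7.1 kcal/mol for the card's own estimate of the barrier in electronic energy (the median of the other members), each member left out in turn. How often is the estimate close? In that same test, for 25% of the members the left-out estimate lies within two kcal/mol of the calculated barrier.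

With that caution in hand, where does the group itself lie? The anchor is a median barrier of the class of 75.6 kcal/mol in electronic energy above the minimum at the reactant end of the path. Toward the bottom of the spread stands a 10th-percentile barrier of the class of 66.1 kcal/mol.

What does this say for the molecule at hand, and how did it turn out? Here the class card's estimate of 75.5 kcal/mol for the barrier in electronic energy above the minimum at the reactant end of the path at ωB97M-V/def2-TZVP//B3LYP-D3(BJ)/def2-SVP in the gas phase, made without this reaction, came out 1.7 kcal/mol too low.

What is the calculated value itself? The path for this hydrogen shift has a barrier of 77.2 kcal/mol in electronic energy above the minimum at the reactant end of the path at ωB97M-V/def2-TZVP//B3LYP-D3(BJ)/def2-SVP in the gas phase. And where does the product end up? The same path comes with a reaction energy of 45.2 kcal/mol in electronic energy between the minima at the two ends of the path at ωB97M-V/def2-TZVP//B3LYP-D3(BJ)/def2-SVP in the gas phase.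

The energies are one test; the geometry of the saddle point is another. Within what range do the lengths of the group lie? For the forming bond the spread runs between a 10th-percentile N2-H3 length of 1.14 Å at the transition states of the class and a 90th-percentile N2-H3 length of 1.27 Å. For the breaking bond the upper end is a 90th-percentile C3-H3 length of 1.60 Å.

How were the two bonds of this reaction estimated? For the bond to nitrogen, the class card's estimate of 1.18 Å for N2-H3 at the transition state, made without this reaction, came out 0.01 Å too short. For the bond to carbon, the class card's estimate of 1.39 Å for C3-H3 at the transition state, made without this reaction, came out 0.02 Å too long. The optimised saddle point itself has lengths of 1.19 Å for N2-H3 and 1.37 Å for C3-H3 at the transition state.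

How far has either bond changed at that point? To speak of this a measure is needed: the bond orders are of Wiberg's kind, in the IAO basis, at B3LYP-D3(BJ)/def2-SVP. By that measure, C3-H3 and N2-H3 are about equally far along at the transition state. As for the place of the saddle point along the path, this is a central transition state.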